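Notes to self on the addition of furan to bromobenzoquinone. Start with the drawings. The diene is `[cH:6]1[cH:4][cH:2]o[cH:5]1`, a five-membered ring in which C2 and C5 each sit next to the ring oxygen, with C4 and C6 between them. The partner is `O=C1[CH:3]=[CH:9]C(=O)C(Br)=C1`, a six-membered ring with two carbonyl groups. Its reacting carbons C3 and C9 each carry a hydrogen and each sit next to one carbonyl carbon. The bromine stands on the other double bond of that ring, away from the reacting atoms. C2-C3 forms and C5-C9 forms. C2-C4 drops to a single bond, C6-C5 drops to a single bond, C3-C9 drops to a single bond, and C4-C6 rises to a double bond. The reacting atoms make a ring of six at the transition state, and the path treated is the endo one. The product `O=C1C=C(Br)C(=O)[C@H:9]2[C@@H:3]1[C@H:2]1[CH:4]=[CH:6][C@@H:5]2O1` keeps the oxygen as a bridge between C2 and C5.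

What would one expect without numbers? The forecaster reasoned that the two carbonyl groups next to the reacting double bond should make the quinone a strong acceptor. It thought the bromine would add some further pull from the other side of the ring. The forecaster argued that furan would have to give up the stabilisation of its ring, which should push the barrier up compared with an open-chain diene. It expected the same cost to offset the two new bonds, so the reaction should release energy without releasing a great deal.

Convention for everything below: barriers are counted from the separated molecules; unless something else is named they are given in electronic energy, in the gas phase, at ωB97M-V/def2-TZVP//B3LYP-D3(BJ)/def2-SVP. For the saddle point the calculation gives a barrier in electronic energy above the separated molecules at ωB97M-V/def2-TZVP//B3LYP-D3(BJ)/def2-SVP in the gas phase that comes to 13.2 kcal/mol. On that height, the blind forecast of 12.0 kcal/mol for the barrier in electronic energy above the separated molecules at ωB97M-V/def2-TZVP//B3LYP-D3(BJ)/def2-SVP in the gas phase came out 1.2 kcal/mol too low, which counts as a hit. The blind forecast of -12.0 kcal/mol for the reaction energy in electronic energy between the separate, relaxed molecules of the two sides at ωB97M-V/def2-TZVP//B3LYP-D3(BJ)/def2-SVP in the gas phase came out 0.1 kcal/mol too high, which counts as a hit.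

Now the same saddle point in other kinds of energy. With the vibrations at their lowest level included, going from electronic energy to electronic energy with zero-point energy at B3LYP-D3(BJ)/def2-SVP in the gas phase raises the barrier, counted from the separated molecules, by 1.1 kcal/mol. For the thermal step, going from electronic energy to enthalpy at B3LYP-D3(BJ)/def2-SVP in the gas phase moves the barrier, counted from the separated molecules, by 0.6 kcal/mol, which counts as about the same.

The free energy of activation is the difference in Gibbs energy between the transition state and the starting molecules, enthalpy and entropy terms both included, at a stated temperature and standard state.

That quantity comes out as a barrier in free energy (harmonic, 1 atm) above the separated molecules at ωB97M-V/def2-TZVP//B3LYP-D3(BJ)/def2-SVP in the gas phase that comes to 27.2 kcal/mol. Treating the soft vibrations differently, one finds a barrier in free energy (low modes after Grimme, 1 atm) above the separated molecules at ωB97M-V/def2-TZVP//B3LYP-D3(BJ)/def2-SVP in the gas phase that comes to 27.7 kcal/mol. Changing the standard state of the harmonic value leaves a barrier in free energy (harmonic, 1 M) above the separated molecules at ωB97M-V/def2-TZVP//B3LYP-D3(BJ)/def2-SVP in the gas phase that comes to 25.3 kcal/mol. With both changes applied the optimised structures yield a barrier in free energy (low modes after Grimme, 1 M) above the separated molecules at ωB97M-V/def2-TZVP//B3LYP-D3(BJ)/def2-SVP in the gas phase that comes to 25.8 kcal/mol.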